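Which groups sit on the atoms that react? In `CCC[C:6]1=[C:4](C(C)(C)C)[O:1][C:3](=[O:9])[C:7]1=[O:10]` a five-membered ring holds O1, C3, C7, C6 and C4. C3 bears the carbonyl oxygen O9 and is bonded to the ring oxygen O1 and to C7, which bears the carbonyl oxygen O10. C7 is bonded to C6, which carries a propyl group. C6 is double-bonded to C4, which carries a tert-butyl group and is bonded to O1.

What does the step do to these atoms? The step as drawn is `CCC[C:6]1=[C:4](C(C)(C)C)[O:1][C:3](=[O:9])[C:7]1=[O:10]>>CCC[C:6]([C:4](C(C)(C)C)=[O:1])=[C:7]=[O:10].[C-:3]#[O+:9]`. As drawn, from left to right, this step is a loss of carbon monoxide from a furan-2,3-dione to an alpha-oxoketene. Two bonds break, O1-C3 and C3-C7, and C3 leaves the ring with O9. In the remaining chain O1-C4 rises to a double bond, C7-C6 rises to a double bond, and C6-C4 drops to a single bond.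

What could be expected from the structures alone? The forecaster reasoned that the two breaking bonds would loosen in one concerted event. The forecaster argued that the lone pair on O1 and the double bond of the ring would push the ring open. For the energy of the whole step, the forecaster judged that the loss of two sigma bonds would be set against the triple bond of carbon monoxide, the new carbonyl at C4, the ketene and its conjugation. The forecaster concluded that the ketene and carbon monoxide would lie above the closed ring in electronic energy.

How high is the saddle point? Barriers are counted from the reactant at its lowest located minimum; unless something else is named they are given in electronic energy, in the gas phase, at ωB97M-V/def2-TZVP//B3LYP-D3(BJ)/def2-SVP. The calculation arrives at a barrier in electronic energy above the reactant at its lowest located minimum at ωB97M-V/def2-TZVP//B3LYP-D3(BJ)/def2-SVP in the gas phase that comes to 35.0 kcal/mol. The blind forecast of 32.0 kcal/mol for the barrier in electronic energy above the reactant at its lowest located minimum at ωB97M-V/def2-TZVP//B3LYP-D3(BJ)/def2-SVP in the gas phase lies 3.0 kcal/mol under the calculated value.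

What does the barrier become in other kinds of energy? Zero-point energy brings a barrier in electronic energy with zero-point energy above the reactant at its lowest located minimum at ωB97M-V/def2-TZVP//B3LYP-D3(BJ)/def2-SVP in the gas phase that comes to 32.0 kcal/mol.

The enthalpy of activation is the enthalpy difference between the saddle point and the reactant, which adds thermal energy and the pressure-volume term to the electronic and zero-point energies. For this step the enthalpy gives a barrier in enthalpy above the reactant at its lowest located minimum at ωB97M-V/def2-TZVP//B3LYP-D3(BJ)/def2-SVP in the gas phase that comes to 32.8 kcal/mol.

Free energy comes next, with a barrier in free energy (harmonic, 1 atm) above the reactant at its lowest located minimum at ωB97M-V/def2-TZVP//B3LYP-D3(BJ)/def2-SVP in the gas phase that comes to 30.7 kcal/mol. The treatment of low modes after Grimme gives a barrier in free energy (low modes after Grimme, 1 atm) above the reactant at its lowest located minimum at ωB97M-V/def2-TZVP//B3LYP-D3(BJ)/def2-SVP in the gas phase that comes to 31.0 kcal/mol. A change of standard state brings a barrier in free energy (harmonic, 1 M) above the reactant at its lowest located minimum at ωB97M-V/def2-TZVP//B3LYP-D3(BJ)/def2-SVP in the gas phase that comes to 30.7 kcal/mol, and with the Grimme treatment a barrier in free energy (low modes after Grimme, 1 M) above the reactant at its lowest located minimum at ωB97M-V/def2-TZVP//B3LYP-D3(BJ)/def2-SVP in the gas phase that comes to 31.0 kcal/mol.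

From where is the climb counted? All of these values start from the reactant at its lowest located minimum. The minimum at the reactant end of the path is a second starting point, and from it the calculation has a barrier in electronic energy above the minimum at the reactant end of the path at ωB97M-V/def2-TZVP//B3LYP-D3(BJ)/def2-SVP in the gas phase that comes to 34.0 kcal/mol.

Where does the step lead?

The path ends with a reaction energy in electronic energy between the minima at the two ends of the path at ωB97M-V/def2-TZVP//B3LYP-D3(BJ)/def2-SVP in the gas phase that comes to 16.9 kcal/mol.

The same path has a reaction energy in electronic energy between the minima at the two ends of the path at B3LYP-D3(BJ)/def2-SVP in the gas phase that comes to 23.3 kcal/mol.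

The step also has a reaction energy in electronic energy between the separate, relaxed molecules of the two sides at ωB97M-V/def2-TZVP//B3LYP-D3(BJ)/def2-SVP in the gas phase that comes to 16.3 kcal/mol.

The blind forecast of 7.0 kcal/mol for the reaction energy in electronic energy between the separate, relaxed molecules of the two sides at ωB97M-V/def2-TZVP//B3LYP-D3(BJ)/def2-SVP in the gas phase lies 9.3 kcal/mol under the calculated value.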